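Exam question: for the step `CC[C:5](C)=[C:4]=O.BrC=[C:7]=[O:3]>>CC[C@@:5]1(C)[C:4](=O)[O:3]/[C:7]1=C\Br`, which bonds change, in what sequence, and how high is the barrier along the path?

Start with the groups on the reacting atoms. In `CC[C:5](C)=[C:4]=O`, C5 carries an ethyl group and a methyl group and is double-bonded to C4, and C4 carries its own oxygen. In `[O:3]=[C:7]=CBr`, C7 is double-bonded to O3 on one side and to a second carbon on the other, and that second carbon carries the bromine and one hydrogen. Neither ketene has a substituent on its central carbon, so C4 and C7 each hold only their two double bonds.

The drawn product `CC[C@@:5]1(C)[C:4](=O)[O:3]/[C:7]1=C\Br` holds a four-membered ring with a ring oxygen and a ring carbonyl. Reading the labels, C5 keeps its ethyl and methyl groups and now joins C4 and C7. O3 bridges C4 and C7, C4 keeps its own oxygen as the carbonyl, and C7 holds an exocyclic double bond to the carbon that bears the bromine. Two bonds form, C5-C7 and C4-O3. C5-C4 drops to a single bond, and C7-O3 drops to a single bond. As drawn, from left to right, this step is a [2+2] cycloaddition of two ketenes to a 4-alkylidene beta-lactone (the diketene type).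

The forecaster reasoned that the ethyl and methyl groups would raise the electron density at C5 and make it a good nucleophile. The forecaster thought that the bromine would make C7 a stronger electrophile. Electron-rich C5 should therefore attack electron-poor C7. The forecaster expected C5-C7 to form first, with negative charge building on O3 and positive character building at C4. Only then should O3 swing onto C4 and close the ring. The forecaster pictured this as a path in two stages under a single transition state. The transition state should belong to the first event, and it should be central in position. For the barrier, the forecaster reasoned that two cumulated systems would have to bend out of linearity, and that this push-pull pairing would lower the cost.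

Three questions now guide the walk along the path: where does the transition state lie, how high is it, and do C5-C7 and C4-O3 change together or one after the other? What follows is electronic energy at B3LYP-D3(BJ)/def2-SVP in the gas phase wherever nothing else is named, with each barrier counted from the complex of the two partners. By bond order is meant the Wiberg bond order in the IAO basis, by charge the IAO charge.

The two pairs to look at on the climb are C5 with C7 and C4 with O3. 26% into the stretch of the path in which the bonds change, the electronic energy at B3LYP-D3(BJ)/def2-SVP in the gas phase stands at 11.5 kcal/mol above the complex of the two partners; C5-C7 is 2.05 Å long (bond order 0.31), C4-O3 is 2.67 Å long (0.05).

Where does the transition state lie? The transition state lies at 45% of the stretch of the path in which the bonds change. The climb to it costs a 14.9 kcal/mol barrier in electronic energy above the complex of the two partners at B3LYP-D3(BJ)/def2-SVP in the gas phase. Beside it stands a 14.0 kcal/mol barrier in electronic energy above the complex of the two partners at ωB97M-V/def2-TZVP//B3LYP-D3(BJ)/def2-SVP in the gas phase. On the height of the climb, the blind forecast of 20.0 kcal/mol for the barrier in electronic energy above the complex of the two partners at B3LYP-D3(BJ)/def2-SVP in the gas phase came out 5.1 kcal/mol too high.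

What does the molecule look like at the top? At the transition state, C5-C7 is further along than C4-O3. The blind forecast that the transition state would be central does not hold: judged by how far the bond changes have come, the transition state is early.

Now the sequence of the two new bonds along the whole stretch. C5-C7 reaches half of its change at 35% of the stretch of the path in which the bonds change, and C4-O3 reaches half of its change at 72% of that stretch. As for the sequence, the blind forecast that C5-C7 would change before C4-O3 along the path holds: along the path C4-O3 lags behind C5-C7. The forecast that the path would run in two stages does not hold: along the path the bonds change in one stage.

Beyond the saddle point the eye moves to the contact between C4 and O3, the pair that closes the ring. 76% into the stretch of the path in which the bonds change, the electronic energy at B3LYP-D3(BJ)/def2-SVP in the gas phase stands at 1.2 kcal/mol above the complex of the two partners; C5-C7 is 1.54 Å long (bond order 0.89), C4-O3 is 1.83 Å long (0.56). The point at 76% of that stretch is not the path's end: its energy stands 32.7 kcal/mol above the minimum at the product end of the path. The step as a whole shows a -31.5 kcal/mol reaction energy in electronic energy between the minima at the two ends of the path at B3LYP-D3(BJ)/def2-SVP in the gas phase.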